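`C=[C-:4]/[N+:3](C)=[CH:6]/[CH2:2][C:8](N)=O`

Take the starting material as drawn. C4 carries the formal negative charge and a methylene end, and it is bonded to N3. N3 carries the formal positive charge and a methyl group, and it is double-bonded to C6. C6 bears one hydrogen and is joined to C2, a methylene carbon. C2 holds C8, the carbonyl carbon of a primary amide, with its oxygen and its amino group. So C2 and C4 are linked through C6 and N3, and neither side of the reaction holds a ring as drawn.

The reaction to read is `C=[C-:4]/[N+:3](C)=[CH:6]/[CH2:2][C:8](N)=O>>C=[C:4]([C:8](N)=O)[N:3](C)[CH:6]=[CH2:2]`.

Set the two sides against each other and the job of the amide carbon is plain: C8 has to get from C2 to C4. C8-C2 breaks and C8-C4 forms. In the same step C6-C2 rises to a double bond and N3-C6 drops to a single bond. The right-hand side carries no formal charges. There C4 bears the amide and the methylene end, while N3 bears the methyl group and a two-carbon vinyl group made of C6 and C2. For anyone planning to use such a move, the things to ask are how high it goes and where along the way its top lies.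

For the numbers on the way, what follows is electronic energy at B3LYP-D3(BJ)/def2-SVP in the gas phase wherever nothing else is named, with each barrier counted from the minimum at the reactant end of the path. Likewise, by bond order is meant the Wiberg bond order in the IAO basis, by charge the IAO charge.

The atoms to watch on the climb are C8, C2 and C4. At 24% of the stretch of the path in which the bonds change the electronic energy at B3LYP-D3(BJ)/def2-SVP in the gas phase is 49.0 kcal/mol above the minimum at the reactant end of the path, with C8-C4 at 2.48 Å (bond order 0.25), C8-C2 at 1.98 Å (0.54).

Where does the transition state lie? The transition state lies at 28% of the stretch of the path in which the bonds change.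

And how far have the bonds at C8 changed at that point? The two forming and breaking bonds have made 39% of their change in bond order at the transition state, on average: by that measure (under 40% early, over 60% late) it is early; where it lies on the way, in per cent of the stretch, is another measure.

How high is the climb to that top? It comes out as a barrier of 49.3 kcal/mol in electronic energy above the minimum at the reactant end of the path at B3LYP-D3(BJ)/def2-SVP in the gas phase. Beside it stands a barrier of 52.3 kcal/mol in electronic energy above the minimum at the reactant end of the path at ωB97M-V/def2-TZVP//B3LYP-D3(BJ)/def2-SVP in the gas phase.

As for the shape of the route, along the path the bonds change in one stage.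

What is left of C8-C2, and what has become of C8-C4, on the far side of the top? At 98% of the stretch of the path in which the bonds change the electronic energy at B3LYP-D3(BJ)/def2-SVP in the gas phase is 11.6 kcal/mol below the minimum at the reactant end of the path, with C8-C4 at 1.67 Å (bond order 0.86), C8-C2 at 2.73 Å (0.01).

The point at 98% of that stretch is not the path's end: its energy stands 36.4 kcal/mol above the minimum at the product end of the path. The step has a reaction energy in electronic energy between the minima at the two ends of the path at B3LYP-D3(BJ)/def2-SVP in the gas phase that comes to -48.0 kcal/mol.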